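As a synthetic chemist I start with what hangs on the atoms that react. In `O=C(c1cccc([C:7]#[N+:1][S-:2])c1)C(F)(F)F` a benzene ring carries the reactive end: C7 is bonded to a ring carbon, N1 sits between C7 and S2, and the drawing puts a formal plus on N1 and a formal minus on S2. Meta to that end, the same ring holds a ketone carbonyl with a trifluoromethyl group on it. That ketone carbon is outside the bonds that change. The other molecule, `[CH:4]#[CH:9]`, is plain acetylene: C4 and C9 each carry one hydrogen and nothing else.

The step as drawn is `O=C(c1cccc([C:7]#[N+:1][S-:2])c1)C(F)(F)F.[CH:4]#[CH:9]>>O=C(c1cccc(-[c:7]2[n:1][s:2][cH:9][cH:4]2)c1)C(F)(F)F`. The step drawn here, read from left to right, is a 1,3-dipolar cycloaddition of a nitrile sulfide to an alkyne. Two new bonds are needed, C7-C4 and S2-C9. The new ring in the product has five atoms: C7, N1, S2, C9 and C4. C7-N1 and C4-C9 are both drawn triple on the left of the arrow and stand as ring bonds on the right.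

What I want to know is plain. How high is the barrier for these two molecules to meet and close the ring? How much energy separates the two sides of the arrow? And how far do those numbers differ from one level of theory to another?

The saddle point and the minima on both sides were optimised at B3LYP-D3(BJ)/def2-SVP, and each other level here is a single point on those structures. Energies are given in electronic energy at B3LYP-D3(BJ)/def2-SVP in the gas phase, unless something else is named, and a barrier is counted from the separated molecules. The calculation gives the step a barrier in electronic energy above the separated molecules at B3LYP-D3(BJ)/def2-SVP in the gas phase that comes to 5.5 kcal/mol. Across the arrow there is a reaction energy of -85.0 kcal/mol in electronic energy between the separate, relaxed molecules of the two sides at B3LYP-D3(BJ)/def2-SVP in the gas phase.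

Now keep the functional and change the basis set. This single point gives a barrier in electronic energy above the separated molecules at B3LYP-D3(BJ)/def2-TZVP//B3LYP-D3(BJ)/def2-SVP in the gas phase that comes to 7.6 kcal/mol. For the two sides of the arrow it has a reaction energy of -82.5 kcal/mol in electronic energy between the separate, relaxed molecules of the two sides at B3LYP-D3(BJ)/def2-TZVP//B3LYP-D3(BJ)/def2-SVP in the gas phase. Set against the starting level, in electronic energy in the gas phase, the change from B3LYP-D3(BJ)/def2-SVP to B3LYP-D3(BJ)/def2-TZVP//B3LYP-D3(BJ)/def2-SVP raises the barrier, counted from the separated molecules, by 2.1 kcal/mol.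

Next comes a different functional on the original basis set. Here the step has a barrier in electronic energy above the separated molecules at ωB97X-D/def2-SVP//B3LYP-D3(BJ)/def2-SVP in the gas phase that comes to 9.0 kcal/mol. The two sides of the arrow are separated by a reaction energy of -91.6 kcal/mol in electronic energy between the separate, relaxed molecules of the two sides at ωB97X-D/def2-SVP//B3LYP-D3(BJ)/def2-SVP in the gas phase. Set against the starting level once more, in electronic energy in the gas phase, the change from B3LYP-D3(BJ)/def2-SVP to ωB97X-D/def2-SVP//B3LYP-D3(BJ)/def2-SVP raises the barrier, counted from the separated molecules, by 3.5 kcal/mol.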